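Question: for the boat-shaped rearrangement of `C=CCCC(=C)Oc1ccccc1`, how high is the barrier, and how does that figure depend on the way it is quoted?

In the labelled reactant `c1ccc(O[C:4]([CH2:9][CH2:8][CH:5]=[CH2:6])=[CH2:2])cc1` the phenoxy oxygen sits on C4. C4 also carries the terminal methylene C2 through a double bond and the methylene C9 through a single bond. C9 is joined to C8, and C8 leads to the vinyl group made of C5 and C6. In the step C6-C2 forms and C8-C9 breaks. C4-C2 drops to a single bond, and C9-C4 rises to a double bond. C6-C5 drops to a single bond, and C5-C8 rises to a double bond. The reacting atoms form a ring of six atoms at the transition state, in a boat shape. The product `c1ccc(O[C:4](=[CH2:9])[CH2:2][CH2:6][CH:5]=[CH2:8])cc1` again has the phenoxy group on C4 next to a terminal methylene.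

The forecaster reasoned that reactant and product are the same molecule, so the two sides should lie level in energy. For the barrier, the forecaster started from the unsubstituted diene and expected the boat to cost several units above the chair. It reasoned that a lone pair of the oxygen on C4 would donate into the developing allyl part and should take a little off that figure. The phenyl ring was thought to count for next to nothing.

On conventions, barriers are counted from the reactant at its lowest located minimum; unless something else is named they are given in electronic energy, in the gas phase, at ωB97M-V/def2-TZVP//B3LYP-D3(BJ)/def2-SVP. Between the two sides the calculation finds a reaction energy in electronic energy between the separate, relaxed molecules of the two sides at ωB97M-V/def2-TZVP//B3LYP-D3(BJ)/def2-SVP in the gas phase that comes to 0.0 kcal/mol. The blind forecast of 0.0 kcal/mol for the reaction energy in electronic energy between the separate, relaxed molecules of the two sides at ωB97M-V/def2-TZVP//B3LYP-D3(BJ)/def2-SVP in the gas phase is exactly the calculated value and counts as a hit. At the saddle point stands a barrier of 45.5 kcal/mol in electronic energy above the reactant at its lowest located minimum at ωB97M-V/def2-TZVP//B3LYP-D3(BJ)/def2-SVP in the gas phase. As to this height, the blind forecast of 40.0 kcal/mol for the barrier in electronic energy above the reactant at its lowest located minimum at ωB97M-V/def2-TZVP//B3LYP-D3(BJ)/def2-SVP in the gas phase lies 5.5 kcal/mol under the calculated value.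

Now the kind of energy. Zero-point energy is the vibrational energy that a molecule keeps even in its lowest vibrational state. With it included, going from electronic energy to electronic energy with zero-point energy at B3LYP-D3(BJ)/def2-SVP in the gas phase lowers the barrier, counted from the reactant at its lowest located minimum, by 1.2 kcal/mol. For the thermal step beyond that, going from electronic energy to enthalpy at B3LYP-D3(BJ)/def2-SVP in the gas phase lowers the barrier, counted from the reactant at its lowest located minimum, by 1.8 kcal/mol. The free-energy figure comes out as a barrier of 45.2 kcal/mol in free energy (harmonic, 1 M) above the reactant at its lowest located minimum at ωB97M-V/def2-TZVP//B3LYP-D3(BJ)/def2-SVP in the gas phase. With the other handling of the low modes one obtains a barrier of 44.9 kcal/mol in free energy (low modes after Grimme, 1 M) above the reactant at its lowest located minimum at ωB97M-V/def2-TZVP//B3LYP-D3(BJ)/def2-SVP in the gas phase.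

Next the level of theory: keeping the structures of the saddle point and of the minima on both sides as B3LYP-D3(BJ)/def2-SVP gave them, the barrier in electronic energy above the reactant at its lowest located minimum in the gas phase is 39.7 kcal/mol at B3LYP-D3(BJ)/def2-SVP, 39.2 kcal/mol at B3LYP-D3(BJ)/6-31G(d), 43.7 kcal/mol at M06-2X/def2-TZVP, 41.8 kcal/mol at PBE0-D3(BJ)/def2-SVP and 45.5 kcal/mol at ωB97M-V/def2-TZVP. Against the level of the geometry, in electronic energy in the gas phase, the change from B3LYP-D3(BJ)/def2-SVP to M06-2X/def2-TZVP//B3LYP-D3(BJ)/def2-SVP raises the barrier, counted from the reactant at its lowest located minimum, by 3.9 kcal/mol. Likewise, in electronic energy in the gas phase, the change from B3LYP-D3(BJ)/def2-SVP to PBE0-D3(BJ)/def2-SVP//B3LYP-D3(BJ)/def2-SVP raises the barrier, counted from the reactant at its lowest located minimum, by 2.1 kcal/mol.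

Last the medium: going from the gas phase to the SMD (solvation model based on density) continuum model of acetonitrile at B3LYP-D3(BJ)/def2-SVP, in electronic energy, moves the barrier, counted from the reactant at its lowest located minimum, by 0.1 kcal/mol, which counts as about the same. For the second solvent, going from the gas phase to the SMD (solvation model based on density) continuum model of toluene at B3LYP-D3(BJ)/def2-SVP, in electronic energy, moves the barrier, counted from the reactant at its lowest located minimum, by 0.0 kcal/mol, which counts as about the same.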